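Notes to self on one cycloaddition step. What the forecaster could see: the two structures, the bonds that change and the question asked. What it could not see: any number from the calculation. The reaction as drawn is `Fc1ccc([N:4]=[N+:9]=[N-:7])cc1.c1cncc(C[C:6]#[CH:5])c1>>Fc1ccc(-[n:4]2[n:9][n:7][cH:5][c:6]2Cc2cccnc2)cc1`. As drawn, from left to right, this step is a 1,3-dipolar cycloaddition of an azide to an alkyne. Partner A is `[N-:7]=[N+:9]=[N:4]c1ccc(F)cc1`, which bears N4, N7 and N9, and partner B is `[CH:5]#[C:6]Cc1cccnc1`, which bears C5 and C6.

Reading the drawing before anything else: N4 carries the fluorophenyl ring, N9 is the middle nitrogen of the azide and N7 is its terminal nitrogen. C5 is the alkyne carbon that bears the hydrogen, and C6 is the alkyne carbon that bears the methylene group linked to the pyridine ring. N4-C6 and N7-C5 form in the same step. The product `Fc1ccc(-n2nncc2Cc2cccnc2)cc1` has a new five-membered ring with three nitrogens in it.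

Now the forecast, from the structures alone. The forecaster reasoned that nothing broke outright, so the barrier should be purely the cost of reorganising pi bonds. The forecaster assumed that neither partner carried a strong withdrawing or donating group on its reacting atoms. The forecaster judged that the fluorophenyl group was a mild acceptor and that the pyridylmethyl group was essentially an alkyl substituent. The forecaster concluded that the barrier should sit near the generic value for an unactivated alkyne and an aryl azide.

For the geometry, the forecaster argued that the substituted carbon C6 was the less electrophilic terminus (probably a mistake, as the alkyl-bearing carbon of a terminal alkyne is usually the more electrophilic one), so N4-C6 should be the longer contact. The terminal nitrogen N7 should reach the open terminal carbon C5 more readily, and N7-C5 should be the shorter of the two. The forecaster pictured both forming bonds as still stretched well beyond their product lengths and the triple bond as only partly bent. The forecaster concluded that the transition state would sit centrally along the path.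

Now the calculation, energies to begin with. What follows is free energy (low modes after Grimme, 1 atm) at ωB97M-V/def2-TZVP on geometries from B3LYP-D3(BJ)/def2-SVP in the gas phase, with each barrier counted from the complex of the two partners, wherever nothing else is named. Across the whole step the calculation has a -59.0 kcal/mol reaction energy in free energy (low modes after Grimme, 1 atm) between the minima at the two ends of the path at ωB97M-V/def2-TZVP//B3LYP-D3(BJ)/def2-SVP in the gas phase. For the climb itself it has a barrier that comes to 27.3 kcal/mol in free energy (low modes after Grimme, 1 atm) above the complex of the two partners at ωB97M-V/def2-TZVP//B3LYP-D3(BJ)/def2-SVP in the gas phase. The blind forecast of 29.0 kcal/mol for the barrier in free energy (low modes after Grimme, 1 atm) above the complex of the two partners at ωB97M-V/def2-TZVP//B3LYP-D3(BJ)/def2-SVP in the gas phase was 1.7 kcal/mol too high, which counts as a hit.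

Next the saddle point as a structure. The path runs in one stage, and the optimised saddle point has a single imaginary frequency of 438i cm-1. The contact from the aryl-bearing nitrogen stands with N4-C6 at 2.24 Å at the transition state. The forecast of 2.35 Å for N4-C6 was 0.11 Å too long, which counts as a hit. The contact at the terminal carbon stands with N7-C5 at 2.11 Å, and the forecast of 2.15 Å for N7-C5 was 0.04 Å too long, which counts as a hit. For scale, the finished ring has N4-C6 at 1.37 Å at the product end of the path and N7-C5 at 1.36 Å.

A look at the orbitals of the two partners: the gap from the HOMO of partner A to the LUMO of partner B at B3LYP-D3(BJ)/def2-SVP, 5.5 eV, is smaller than the gap from the HOMO of partner B to the LUMO of partner A at B3LYP-D3(BJ)/def2-SVP, 5.8 eV.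

Now the electrons in the bonds. By bond order is meant the Wiberg bond order in the IAO basis, by charge the IAO charge, at B3LYP-D3(BJ)/def2-SVP. The forming bonds show an N4-C6 bond order of 0.25 at the transition state and an N7-C5 bond order of 0.34. Of the bonds already present in the partners, the computed structure shows an N9-N7 bond order of 2.11 and a C6-C5 bond order of 2.52. In the motion across the saddle point, N4-C6 makes up 37% of the stretching of the two forming bonds in the imaginary mode, and N7-C5 makes up 63% of the stretching of the two forming bonds in the imaginary mode. Measured against the product, N4-C6 has covered 20% of the way to its product bond order at the transition state, and N7-C5 has covered 25% of the way to its product bond order. The two forming bonds have made 23% of their change in bond order on average.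

That leaves the place of the saddle point on the path: the blind forecast that the transition state would be central does not hold: this is an early transition state.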